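On the left of `CC(=O)O/[CH:9]=[CH:1]\[CH2:3][N:6]=[N+:2]=[N-:8]>>CC(=O)O[C@H:9]([CH:1]=[CH2:3])[N:8]=[N+:2]=[N-:6]`, the acetoxy group sits on C9 through its single-bonded oxygen. C9 also bears one hydrogen and is doubly bonded to C1, which bears one hydrogen as well. C1 is joined to C3, a methylene carbon, and C3 holds the azide group through N6. Along that azide chain, N2 carries the formal positive charge and the terminal N8 the formal negative charge.

As drawn, from left to right, this step is a [3,3]-sigmatropic shift of an allylic azide (Winstein rearrangement).

Which bonds change between the labelled atoms? N8-C9 forms and N6-C3 breaks. C1-C9 drops to a single bond, and C3-C1 rises to a double bond.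

What is new in the product, `[CH2:3]=[CH:1][C@H:9]([N:8]=[N+:2]=[N-:6])OC(C)=O`? C9 is a stereocentre, drawn as one configuration, and it bears the azide group through N8 beside its hydrogen and the acetoxy oxygen. C1 and C3 form a vinyl group on C9, with C3 as its methylene end. The azide terminus is N6, which has the formal negative charge.

One level throughout, B3LYP-D3(BJ)/def2-SVP, gas phase, geometries and harmonic frequencies included; in this class one molecule passes through the saddle point; each barrier is taken from the reactant at its lowest located minimum. Vibrations keep half a quantum each even at absolute zero: the zero-point energy; its change on the way to the saddle point goes into the barrier. -1.4 kcal/mol: that is the correction of this step, whose barrier is 25.5 kcal/mol in electronic energy and 24.1 kcal/mol with zero-point energy. Four in five of 141 counted steps of the class show a correction from -1.6 kcal/mol to -1.1 kcal/mol, median -1.3 kcal/mol; this step's correction lies inside that range. For a further step of the class: its electronic barrier less 1.3 kcal/mol, margin 0.3 kcal/mol: enough in at least four of five counted steps. Applied here the rule yields 24.2 kcal/mol, the calculation 24.1 kcal/mol; that leaves 0.1 kcal/mol, which is inside the margin.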